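`[H]/N=[CH:9]/[O:3][C:4](=C)[N:8](C)O`

Around the reacting atoms, as drawn: C4 carries a methylene end by a double bond and has two single-bonded neighbours, O3 and N8. N8 bears a methyl group and a hydroxyl group as well, and the hydroxyl hydrogen sits on its oxygen, so N8 itself has no hydrogen. C9 bears one hydrogen and is double-bonded to a nitrogen that has a hydrogen of its own. The reaction: `[H]/N=[CH:9]/[O:3][C:4](=C)[N:8](C)O>>[H]/N=[CH:9]/[N:8](C)O.C=[C:4]=[O:3]`. A carbon-nitrogen bond forms, a carbon-nitrogen bond breaks, a carbon-oxygen bond breaks and a carbon-oxygen single bond becomes a double bond: this step and the other members of its class, steps that start from one molecule, taken from two public data sets and computed anew, share this pattern of bonds. The class takes in which changing bonds share an atom and leaves out all else in a structure; in size the members go up to 10 non-hydrogen atoms.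

The reactant is a single open chain, with O3 as the link between the imine carbon C9 and the alkene carbon C4, and N8 hanging on C4. N8 and C9 have no bond in the reactant. In this step N8-C9 forms as the new bond, C9-O3 breaks, N8-C4 breaks, and C4-O3 rises to a double bond. At the saddle point the reacting atoms form a ring of four atoms. One molecule ends up as two: `[H]/N=[CH:9]/[N:8](C)O`, an amidine in which N8 now bears C9, and `C=[C:4]=[O:3]`, a ketene in which C4 bears the methylene end and O3 alone.

On geometries from B3LYP-D3(BJ)/def2-SVP throughout: electronic energies in the gas phase, with barriers from the minimum at the reactant end of the path. Between B3LYP/def2-SVP and B3LYP-D3(BJ)/def2-SVP this step's barrier moves by -1.4 kcal/mol: from 39.0 kcal/mol to 37.6 kcal/mol. Eight of ten of the 128 steps of its class computed alike show a move between -2.0 kcal/mol and -0.4 kcal/mol, with a median of -0.9 kcal/mol: this step lies inside that span. The class's median move, -0.9 kcal/mol, is smaller than the allowance, so it is the allowance that counts; the barrier at B3LYP-D3(BJ)/def2-SVP of a next step computed alike is estimated by its barrier at B3LYP/def2-SVP with the class's median added, give or take 1.1 kcal/mol: the sum lay that near in eight of ten or more of the steps counted. This step's own barriers, 39.0 kcal/mol at B3LYP/def2-SVP and 37.6 kcal/mol at B3LYP-D3(BJ)/def2-SVP, differ by 1.4 kcal/mol; the class's median added gives a sum of 38.1 kcal/mol, 0.5 kcal/mol away: within the allowance. The 128 steps counted include this step.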